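Student: What happens when these two molecules meet, and how high is the climb: `C1CC1[N+:6](=[CH2:2])[O-:1].c1coc([C:5]#[CH:3])c1>>c1coc([C:5]2=[CH:3][CH2:2][N:6](C3CC3)[O:1]2)c1`?

Tutor: Looking at the structures, the forecaster reasoned that the unsubstituted C2 would be open to attack and would keep its nucleophilic character, though the latter is probably mistaken, since in a nitrone the carbon is the electrophilic end. Let us set that thought against the drawing, one step at a time.

As drawn, from left to right, this step is a 1,3-dipolar cycloaddition of a nitrone to an alkyne.

Partner A is `[CH2:2]=[N+:6]([O-:1])C1CC1`, which bears O1, C2 and N6, and partner B is `[CH:3]#[C:5]c1ccco1`, which bears C3 and C5.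

In partner A, C2 is double-bonded to N6, and N6 is single-bonded to O1. N6 carries the positive charge, O1 carries the negative one, and the cyclopropyl ring stands on N6. In partner B, C3 and C5 are the two carbons of the triple bond, and the furan ring stands on C5. The new bonds are C2-C3 and O1-C5. C2-N6 drops to a single bond, a double bond remains between C3 and C5, and the product holds a five-membered ring.

The forecaster thought that the furan ring would conjugate with the triple bond and leave C3 as the exposed, electrophilic terminus. The forecaster reasoned that C2-C3 would be the more advanced bond. It reasoned that O1-C5 would lag a bit, since it mistook oxygen for the less nucleophilic end, when in a nitrone oxygen is the more nucleophilic one, and since the furan ring should shield C5. Both bonds were expected to stay far from their final lengths, and the forecaster concluded that the transition state would be early. The forecaster argued that trading two pi bonds for two sigma bonds should be strongly exothermic. For the barrier, the forecaster reasoned that the linear alkyne would have to bend. It also expected a large entropy cost for bringing two molecules together, on top of the electronic activation.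

Now to the calculation. It locates a saddle point with a single imaginary frequency of 402i cm-1, and the path runs in one stage.

Take the new carbon-carbon bond, which ends the path with C2-C3 at 1.51 Å at the product end of the path. Set beside that stands C2-C3 at 2.06 Å at the transition state. The forecast of 2.15 Å for C2-C3 is 0.09 Å longer than the calculated value and counts as a hit.

The carbon-oxygen bond closes with O1-C5 at 1.37 Å at the product end of the path. Its counterpart in the optimised saddle structure is O1-C5 at 2.41 Å at the transition state, and the forecast of 2.30 Å for O1-C5 is 0.11 Å shorter than the calculated value and counts as a hit.

Lengths are one measure, and electrons give another: the bond orders are of Wiberg's kind, in the IAO basis and the charges are IAO charges, at B3LYP-D3(BJ)/def2-SVP. The two new bonds stand at C2-C3 with a bond order of 0.41 at the transition state and O1-C5 with a bond order of 0.20. Elsewhere in the ring the structure shows C2-N6 with a bond order of 1.35, C3-C5 with a bond order of 2.43 and N6-O1 with a bond order of 1.27. In the motion across the saddle, C2-C3 makes up 86% of the stretching of the two forming bonds in the imaginary mode, and O1-C5 makes up 14% of the stretching of the two forming bonds in the imaginary mode. Measured against the two ends of the path, C2-C3 has made 40% of its change in bond order at the transition state, and O1-C5 has made 19% of its change in bond order. The two forming bonds have made 29% of their change in bond order on average, and the same structure has a synchronicity of 0.64 at the transition state. The blind forecast that the transition state would be early holds: the transition state is early.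

Now the energies, beginning with the convention behind them: unless something else is named, barriers are counted from the separated molecules and given in free energy (harmonic, 1 M), in the gas phase, at PBE0-D3(BJ)/def2-TZVP//B3LYP-D3(BJ)/def2-SVP.

Each partner pays to reach its saddle shape: the electronic distortion energy of partner A at B3LYP-D3(BJ)/def2-SVP in the gas phase, 10.7 kcal/mol, is larger than that of partner B, 8.6 kcal/mol. Once distorted, the two meet with an electronic interaction energy of -12.8 kcal/mol between the two distorted partners at the transition state at B3LYP-D3(BJ)/def2-SVP in the gas phase. On the orbital side, the gap from the HOMO of partner A to the LUMO of partner B at B3LYP-D3(BJ)/def2-SVP, 5.3 eV, and the gap from the HOMO of partner B to the LUMO of partner A at B3LYP-D3(BJ)/def2-SVP, 5.5 eV, are about the same. Charge moves between the partners as well: partner A has given up 0.04 e of charge at the transition state, and partner B has taken up 0.04 e of charge at the transition state.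

Between the two ends of the step lies a reaction energy of -39.8 kcal/mol at PBE0-D3(BJ)/def2-TZVP//B3LYP-D3(BJ)/def2-SVP in the gas phase, in free energy (harmonic, 1 M), between the separate, relaxed molecules of the two sides.

That leaves the climb itself. In electronic energy the calculation has a 6.6 kcal/mol barrier at B3LYP-D3(BJ)/def2-SVP in the gas phase, in electronic energy, above the separated molecules. Turning to free energy, keeping the structures of the saddle point and of the minima on both sides as B3LYP-D3(BJ)/def2-SVP gave them, the barrier in free energy (harmonic, 1 M) above the separated molecules in the gas phase is 17.7 kcal/mol at B3LYP-D3(BJ)/def2-SVP, 23.3 kcal/mol at B3LYP/6-31G(d), 24.1 kcal/mol at ωB97X-D/6-311+G(d,p), 25.4 kcal/mol at ωB97X-D/def2-TZVP and 20.4 kcal/mol at PBE0-D3(BJ)/def2-TZVP. The blind forecast of 26.0 kcal/mol for the barrier in free energy (harmonic, 1 M) above the separated molecules at PBE0-D3(BJ)/def2-TZVP//B3LYP-D3(BJ)/def2-SVP in the gas phase lies 5.6 kcal/mol over the calculated value.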